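`[nH]1c2[c:9]([c:8](-[c:7]3[cH:2]cc(OC)c[c:5]3[F:4])[cH:3]1)c([O:6]c1c(cc(cc1F)NC1OC[C@@](CO)(C)CN=1)F)ccn2`

A: A five-membered pyrrole ring fused to a six-membered pyridine ring forms the core. A single bond, C8-C7, ties the pyrrole ring to a benzene ring with a methoxy group across from C7. On the pyridine ring, the carbon bonded to C9 carries the ether oxygen O6, which leads to a second benzene ring. Two fluorines flank the carbon of that ring bonded to O6, and across from that carbon an amino link reaches a six-membered ring holding oxygen and nitrogen, with a methyl and a hydroxymethyl group on one carbon.

`[nH]1c2[c:9]([c:8](-[c:7]3[cH:2]cc(OC)c[c:5]3[F:4])[cH:3]1)c([O:6]c1c(cc(cc1F)NC1OC[C@@](CO)(C)CN=1)F)ccn2`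

B: What moves here?

A: No bond forms or breaks; the first benzene ring turns about C8-C7 against the fused core. The step is a biaryl-type turn through the plane.

B: Which atoms flank the turning bond?

A: Next to the axis, C3 bears a hydrogen, C9 belongs to a fused ring, C2 bears a hydrogen and C5 bears a fluorine.

B: Where do your numbers come from?

A: The neural network potential OrbMol v2 gave the structures and energies.

B: Which atoms meet on the way through?

A: Going through the plane brings C9 past C2 and C3 past C5. The ether oxygen on the carbon beside C9 enters this picture too.

B: How does the shape run along the path?

A: Before the turn the twist about C8-C7 is about 45°, at the transition state 0°, after the turn about 45°. The torsion angle C9-C8-C7-C5 is 180° at the transition state. C8-C7 moves from 1.47 Å through 1.48 Å at the transition state to 1.47 Å. The angle C9-C8-C7 passes from 128° through 132° at the transition state to 128°.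

B: How near do the passing atoms come?

A: Where C9 passes C2, the nearest approach is O6···H2 at 1.97 Å. Where C3 passes C5, the nearest approach is H3···F4 at 2.08 Å.

B: What stands behind the method?

A: The potential mimics ωB97M-V/def2-TZVPD.

B: And what does the turn cost?

A: Numbers mean gas-phase electronic energy, counted from the first minimum. The path climbs over a barrier of 4.4 kcal/mol. The barrier belongs to one starting conformer. The end minus the start comes to 0.0 kcal/mol, and the two count as level.

B: Does this path cover every way through the plane?

A: A second flat form, C9 beside C5, was left out.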